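`Cl[C:5]#[N+:6][N-:7]c1ccccc1.C[C:4]#[C:8]c1ccoc1>>C[c:4]1[n:7](-c2ccccc2)[n:6][c:5](Cl)[c:8]1-c1ccoc1`

`c1ccc([N-:7][N+:6]#[CH:5])cc1.C[C:4]#[C:8]c1ccoc1>>C[c:4]1[n:7](-c2ccccc2)[n:6][cH:5][c:8]1-c1ccoc1`

Each of the two reactions drawn here, read from left to right, is a 1,3-dipolar cycloaddition of a nitrile imine to an alkyne.

Both reactions use the same alkyne. Its two triple-bonded carbons are C4 and C8; C4 carries a methyl group and C8 carries a furan ring, a five-membered ring with one oxygen, joined to C8 through a ring carbon. Both also use a nitrile imine built on the same chain of three atoms, C5, N6 and N7. C5 is triple-bonded to N6, which carries the formal positive charge; N7 carries the formal negative charge and a phenyl ring. In the chloro member and in the hydrogen member alike, the two ends of that chain bond to the two alkyne carbons: C5-C8 forms and N7-C4 forms. No bond is drawn as breaking. The triple bonds C5-N6 and C8-C4 both end up as bonds inside the new ring. That ring has five atoms, N7, N6, C5, C8 and C4, so each product is a pyrazole. One group differs. The chloro member has a chlorine atom on C5, and the hydrogen member has a hydrogen atom there. C5 is itself a reacting atom, one that gains a bond, C5-C8. In the products that group stands on the ring carbon between N6 and C8, with the furan ring on C8, the methyl group on C4 and the phenyl ring on N7.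

The energies in both media rest on the geometries optimised in the gas phase; either member's barrier starts from the separated molecules; every barrier below is an electronic energy at B3LYP-D3(BJ)/def2-SVP; at 1.0 kcal/mol or less a gap counts as too close to call.

In the gas phase one finds a barrier of 2.6 kcal/mol for the chloro member and of 7.4 kcal/mol for the hydrogen member; the gap is 4.8 kcal/mol, and the lower barrier is the chloro member's.

In a conductor-like polarizable continuum model of acetonitrile the calculation gives 4.4 kcal/mol for the chloro member and 9.2 kcal/mol for the hydrogen member; the chloro member's is the lower by 4.8 kcal/mol.

From the gas phase to the conductor-like model of acetonitrile the chloro member's barrier moves by +1.8 kcal/mol and the hydrogen member's by +1.8 kcal/mol; the gap, the hydrogen member's barrier less the chloro member's, stays at +4.8 kcal/mol: unchanged to the tenth.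

Taking the counted pairs of the class together, 35 pairs of 56 reactions, a gap moves by 0.5 kcal/mol in the median where a barrier moves by 1.8 kcal/mol (sizes alone), and by 0.8 kcal/mol or less in eight pairs of ten; 20 of the pairs have a gap that is called in the gas phase: in the conductor-like model of acetonitrile the order is kept in 15 of these, turned round in none and too close to call in 5; the count takes in this pair too.

Turning to a further pair of the class, the gap in the conductor-like model of acetonitrile is estimated as the gap in the gas phase, plus or minus 0.8 kcal/mol in eight cases of ten; against a gap's 0.5 kcal/mol, a barrier's own median move is 1.8 kcal/mol: twice as much or more; the 0.8 kcal/mol comes from the spread of the gaps' moves and says nothing of the error of the continuum model.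

Worked on this pair: a move of 0.0 kcal/mol, within the allowance of 0.8 kcal/mol; the chloro member has the lower barrier in the gas phase and in the conductor-like model of acetonitrile alike: the order holds.

How often such an estimate holds was counted on some computed cases of the class; for further cases it may hold less often.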